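The diene `C[C:6]1=[CH:4][CH:9]=[CH:2]C1` is a ring of five carbons with a methyl group on C6, a hydrogen on C2 and a methylene carbon between these two atoms. Its partner is an aldehyde, and the case has two members: `CCC[CH:8]=[O:5]` carries a propyl group on C8, and `FC(F)[CH:8]=[O:5]` carries a difluoromethyl group on the same atom. The two members differ in that group and in nothing else. The propyl reaction as drawn is `C[C:6]1=[CH:4][CH:9]=[CH:2]C1.CCC[CH:8]=[O:5]>>CCC[C@H:8]1[C@:6]2(C)C[C@@H:2]([CH:9]=[CH:4]2)[O:5]1`, and the difluoromethyl reaction is `C[C:6]1=[CH:4][CH:9]=[CH:2]C1.FC(F)[CH:8]=[O:5]>>C[C@:6]12C[C@H:2]([CH:9]=[CH:4]1)[O:5][C@@H:8]2C(F)F`.

The drawing asks for two new bonds: C6-C8 forms and C2-O5 forms. C8-O5 drops to a single bond, C4-C9 rises to a double bond, and C6-C4 and C9-C2 each drop to a single bond. The varied group therefore sits directly on a reacting atom, one that gains a bond. The methyl group, common to both members, stands on C6, the atom that meets C8. The reacting atoms form a ring of six atoms at the transition state, which is endo in both members.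

The forecaster reasoned that a carbonyl group would be a reluctant partner unless its carbon were strongly electrophilic. The forecaster thought the barrier would depend mainly on how low the empty orbital of the carbonyl sat and how electron-poor C8 was. The forecaster expected the difluoromethyl group to pull electron density out of the carbonyl and to lower that orbital. The propyl group should do the opposite and leave a sluggish partner. The forecaster concluded that the difluoromethyl member would have the lower barrier, and it guessed a size for the gap.

What follows is electronic energy at ωB97M-V/def2-TZVP on geometries from B3LYP-D3(BJ)/def2-SVP in the gas phase, with each barrier counted from the separated molecules, wherever nothing else is named. The blind forecast that the difluoromethyl member would have the lower barrier holds: the barrier in electronic energy above the separated molecules at ωB97M-V/def2-TZVP//B3LYP-D3(BJ)/def2-SVP in the gas phase for the propyl member, 21.2 kcal/mol, is higher than that for the difluoromethyl member, 12.8 kcal/mol. On the size of the effect, the blind forecast of 5.0 kcal/mol for the gap by which the difluoromethyl member would lie below the other, both barriers taken in electronic energy above the separated molecules at ωB97M-V/def2-TZVP//B3LYP-D3(BJ)/def2-SVP in the gas phase, came out 3.4 kcal/mol too small. As a difference between the two members, the barrier in electronic energy above the separated molecules at ωB97M-V/def2-TZVP//B3LYP-D3(BJ)/def2-SVP in the gas phase of the propyl member lies 8.4 kcal/mol above that of the difluoromethyl member.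

The bond to ask about at the transition state is C6-C8, which forms at the carbon bearing the varied group; then comes C2-O5, which closes at the oxygen of the same carbonyl. The bond orders are of Wiberg's kind, in the IAO basis, at B3LYP-D3(BJ)/def2-SVP. For these two bonds, the two members are about the same in the mean share of their change in bond order that the two forming bonds have made, the share of its change in bond order that C6-C8 has made, the share of its change in bond order that C2-O5 has made and the synchronicity, all at the transition state. Along the path, the transition state is central in both members.

The step ends at `CCC[C@@H]1O[C@@H]2C=C[C@@]1(C)C2` for the propyl member and at `C[C@@]12C=C[C@@H](C1)O[C@@H]2C(F)F` for the difluoromethyl member. For the step as a whole, the reaction energy in electronic energy between the separate, relaxed molecules of the two sides at ωB97M-V/def2-TZVP//B3LYP-D3(BJ)/def2-SVP in the gas phase for the difluoromethyl member, -18.6 kcal/mol, is lower than that for the propyl member, -10.8 kcal/mol. For the level that supplied the geometries, the barrier in electronic energy above the separated molecules at B3LYP-D3(BJ)/def2-SVP in the gas phase for the difluoromethyl member, 8.5 kcal/mol, is lower than that for the propyl member, 18.4 kcal/mol.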